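`COC(=O)[C@@:1]12C[C@@](C)(F)[C@@H:3]([CH:5]=[CH:6]1)[O:8][C:7]2=O`

C1 carries the ester group and is bonded to C6, to C7 and to a methylene carbon. C3 carries one hydrogen, is bonded to C5 and to O8, and has as its neighbour the carbon that bears the methyl group and the fluorine. C7 is a lactone carbonyl carbon joined to O8, and this bridge links C1 with C3. C5 and C6 share the double bond of the reactant.

The reaction as drawn is `COC(=O)[C@@:1]12C[C@@](C)(F)[C@@H:3]([CH:5]=[CH:6]1)[O:8][C:7]2=O>>COC(=O)[C:1]1=[CH:6][CH:5]=[CH:3][C@](C)(F)C1.O=[C:7]=[O:8]`. The step drawn here, read from left to right, is a retro-Diels-Alder loss of carbon dioxide from the bicyclic adduct of a 2-pyrone and an alkene. Two bonds break, C1-C7 and C3-O8. In the drawn product C1-C6, C5-C3 and C7-O8 are double bonds, C6-C5 is a single bond, and C7 and O8 have left in carbon dioxide.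

What should these structures do? The forecaster reasoned that conjugation in the new diene and the release of carbon dioxide should put the product side below the reactant. It concluded that the transition state should be early. The forecaster assumed that the loss of carbon dioxide would run in one stage. The forecaster expected C1-C7 to change before C3-O8, because lengthening that carbon-carbon bond should place electron density on the bridgehead with the ester group. The forecaster judged that the barrier should be typical of such fragmentations.

Now the path itself. The level is B3LYP-D3(BJ)/def2-SVP in the gas phase and the energies are given in electronic energy, unless something else is named; a barrier is counted from the minimum at the reactant end of the path. Bond orders are Wiberg bond orders in the IAO basis and charges are IAO charges. Take C1-C7 and C3-O8: 3% into the stretch of the path in which the bonds change, the electronic energy at B3LYP-D3(BJ)/def2-SVP in the gas phase stands at 8.4 kcal/mol above the minimum at the reactant end of the path; C1-C7 is 1.55 Å long (bond order 0.88), C3-O8 is 1.63 Å long (0.81).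

Where does the transition state lie? The transition state lies at 49% of the stretch of the path in which the bonds change. The blind forecast that the transition state would be early does not hold: judged by how far the bond changes have come at the transition state, 54% on average (under 40% early, over 60% late), the transition state is central; the per cent of the stretch says where it lies on the way, which is another measure.

How high is that saddle point? The calculation gives a 36.8 kcal/mol barrier in electronic energy above the minimum at the reactant end of the path at ωB97M-V/def2-TZVP//B3LYP-D3(BJ)/def2-SVP in the gas phase. Beside it stands a 29.9 kcal/mol barrier in electronic energy above the minimum at the reactant end of the path at B3LYP-D3(BJ)/def2-SVP in the gas phase. The blind forecast of 32.0 kcal/mol for the barrier in electronic energy above the minimum at the reactant end of the path at B3LYP-D3(BJ)/def2-SVP in the gas phase lies 2.1 kcal/mol over the calculated value.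

Do C1-C7 and C3-O8 change together or one after the other? The blind forecast that C1-C7 would change before C3-O8 along the path does not hold: along the path C3-O8 changes before C1-C7. C3-O8 is half changed at 39% of the stretch of the path in which the bonds change, and C1-C7 is half changed at 55% of that stretch.

On the form of the path, the blind forecast that the path would run in one stage holds: the path has a single stage.

Now C1-C7 and C3-O8 once more: 76% into the stretch of the path in which the bonds change, the electronic energy at B3LYP-D3(BJ)/def2-SVP in the gas phase stands at 20.3 kcal/mol above the minimum at the reactant end of the path; C1-C7 is 2.16 Å long (bond order 0.20), C3-O8 is 2.27 Å long (0.08). At 76% of that stretch the path is not yet at its end: the energy there lies 34.5 kcal/mol above the minimum at the product end of the path. The step has a -14.2 kcal/mol reaction energy in electronic energy between the minima at the two ends of the path at B3LYP-D3(BJ)/def2-SVP in the gas phase.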